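`F[C:1]([CH:8]=[CH2:9])=[CH2:4].O=C1C=CC(=O)[CH:7]=[C:5]1Br`

When the group on C1 of the diene is changed, how high is the barrier of this ring closure in each case, and what else changes from member to member?

Let us start with the bonds and take this slowly. Two new bonds have to be made, C9-C5 and C4-C7, and no bond breaks. Around them the double bonds shift: C1-C4 drops to a single bond, C9-C8 drops to a single bond, C5-C7 drops to a single bond, and C8-C1 rises to a double bond. The fluoro member shows all of this in one line: `F[C:1]([CH:8]=[CH2:9])=[CH2:4].O=C1C=CC(=O)[CH:7]=[C:5]1Br>>O=C1C=CC(=O)[C@H:7]2[CH2:4][C:1](F)=[CH:8][CH2:9][C@@:5]12Br`. In all four members the reacting atoms form a ring of six atoms at the transition state.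

The product of the fluoro member, `O=C1C=CC(=O)[C@:5]2(Br)[CH2:9][CH:8]=[C:1](F)[CH2:4][C@H:7]12`, has a new ring of six atoms, with the double bond now between C1 and C8. Fluorine stays on C1, bromine stays on C5, and C7 keeps its hydrogen.

What differs, and where does it sit? The partner is the same throughout: `O=C1C=CC(=O)[CH:7]=[C:5]1Br`, with bromine on C5 and hydrogen on C7, each of these two carbons next to a carbonyl carbon. The diene changes in one place only. C1 is an inner carbon of the diene and holds the varied group. It is bonded directly to C4, while C8 lies between C1 and C9. Both C4 and C9 are methylene ends in every member.

Now read the groups. In the fluoro member, `[CH2:9]=[CH:8][C:1](=[CH2:4])F`, and the chloro member, `[CH2:9]=[CH:8][C:1](=[CH2:4])Cl`, a halogen atom is bound to C1. In the methoxy member, `C=CC(=C)OC`, it is an oxygen atom carrying a methyl group, and in the trifluoromethyl member, `C=CC(=C)C(F)(F)F`, a carbon atom carrying three fluorines. That makes three kinds of attachment: halogen, oxygen and carbon.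

How high are the barriers, then? For all that comes, barriers are counted from the separated molecules; unless something else is named they are given in electronic energy, in the gas phase, at ωB97M-V/def2-TZVP//B3LYP-D3(BJ)/def2-SVP. The members are compared by their exo transition states, and the endo ones are left out. Set the fluoro and trifluoromethyl members side by side: the barrier in electronic energy above the separated molecules at ωB97M-V/def2-TZVP//B3LYP-D3(BJ)/def2-SVP in the gas phase for the fluoro member, 18.4 kcal/mol, is higher than that for the trifluoromethyl member, 16.6 kcal/mol. Next comes the other pair: the barrier in electronic energy above the separated molecules at ωB97M-V/def2-TZVP//B3LYP-D3(BJ)/def2-SVP in the gas phase for the methoxy member, 16.7 kcal/mol, and that for the chloro member, 17.4 kcal/mol, are about the same. Across all four, the calculation gives a range of 1.8 kcal/mol between the lowest and the highest value of the barrier in electronic energy above the separated molecules at ωB97M-V/def2-TZVP//B3LYP-D3(BJ)/def2-SVP in the gas phase in the series.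

Now we can look for what changes beside the barrier, one quantity at a time. The reaction energy compares the separate molecules with the finished ring, so it comes next. In rising order of the reaction energy in electronic energy between the separate, relaxed molecules of the two sides at ωB97M-V/def2-TZVP//B3LYP-D3(BJ)/def2-SVP in the gas phase: the trifluoromethyl member, -49.0 kcal/mol; the chloro member, -47.0 kcal/mol, and the methoxy member, -46.9 kcal/mol, about the same; the fluoro member, -45.8 kcal/mol.

Then we turn to the transition state itself, and for that we need one definition: by bond order is meant the Wiberg bond order in the IAO basis, by charge the IAO charge, at B3LYP-D3(BJ)/def2-SVP. How far has the change come at that point? The transition state is early in all four members. The two forming bonds have made 37% of their change in bond order on average at the transition state of the fluoro member, and the two forming bonds have made 36% of their change in bond order on average at the transition state of the chloro member. For the remaining pair, the two forming bonds have made 35% of their change in bond order on average at the transition state of the methoxy member, and the two forming bonds have made 35% of their change in bond order on average at the transition state of the trifluoromethyl member.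

Take one new bond on its own, C4-C7, which grows from the carbon bonded to C1. How long is it at the saddle point? In rising order of the length of C4-C7 at the transition state: the methoxy member, 2.04 Å; the chloro member, 2.12 Å, and the fluoro member, 2.13 Å, and the trifluoromethyl member, 2.14 Å, about the same.

Do the two new bonds change evenly? In rising order of the synchronicity at the transition state: the methoxy member, 0.56; the chloro member, 0.77, and the fluoro member, 0.79, and the trifluoromethyl member, 0.81, about the same. Which of the two has come further? At the transition state of the methoxy member, C4-C7 is further along than C9-C5, and at the transition state of the chloro member, C4-C7 is further along than C9-C5. Likewise, at the transition state of the fluoro member, C9-C5 is less advanced than C4-C7.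

Now for a charge. C4 is the reacting atom bonded directly to C1, carrying one end of a new bond. What charge does it hold across the series? In rising order of the charge on C4 at the transition state: the fluoro member, -0.28 e, and the methoxy member, -0.28 e, about the same; the chloro member, -0.25 e; the trifluoromethyl member, -0.22 e.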